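`C[CH2:4][OH:9].C[C@@H](c1c(F)c(F)c(F)c(F)c1F)[CH:8]=[O:7]`

In ethanol, C4 carries a methyl group, H4 and the hydroxyl oxygen O9, and O9 carries H9. In the other molecule, the aldehyde carbon C8 is double-bonded to O7 and joined to a carbon that bears a methyl group and a pentafluorophenyl ring. The step as drawn is `C[CH2:4][OH:9].C[C@@H](c1c(F)c(F)c(F)c(F)c1F)[CH:8]=[O:7]>>C[CH:4]=[O:9].C[C@@H](c1c(F)c(F)c(F)c(F)c1F)[CH2:8][OH:7]`. As drawn, from left to right, this step is an uncatalysed transfer of two hydrogens from an alcohol to a carbonyl group. In the drawing, H4-C4 and O9-H9 break, while H4-C8 and H9-O7 form. C4-O9 rises to a double bond, and C8-O7 drops to a single bond.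

The forecaster reasoned that no metal or acid would hold the two oxygens in place. It thought that only a weak attraction from the hydroxyl group to O7 would organise the transition state. It reasoned that a partial negative charge would build on H4 and that the methyl group would stabilise the partial positive charge on C4 only in part. The pentafluorophenyl ring should make C8 a somewhat better hydride acceptor, and the branching next to C8 should cancel part of this. For the overall change, the forecaster reasoned that exchanging one alcohol and aldehyde pair for another should be close to thermoneutral. It expected the electron-poor aldehyde to be slightly destabilised as a carbonyl compared with acetaldehyde, and it thought that the branching would act slightly the other way. The forecaster concluded that the reaction should run slightly downhill.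

How high is the barrier? Unless something else is named, an energy here is an electronic energy at ωB97M-V/def2-TZVP on geometries from B3LYP-D3(BJ)/def2-SVP in the gas phase and a barrier is counted from the separated molecules. The calculation finds a 28.3 kcal/mol barrier in electronic energy above the separated molecules at ωB97M-V/def2-TZVP//B3LYP-D3(BJ)/def2-SVP in the gas phase. On this quantity, the blind forecast of 41.0 kcal/mol for the barrier in electronic energy above the separated molecules at ωB97M-V/def2-TZVP//B3LYP-D3(BJ)/def2-SVP in the gas phase came out 12.7 kcal/mol too high.

The next kind of energy brings a 25.5 kcal/mol barrier in electronic energy with zero-point energy above the separated molecules at ωB97M-V/def2-TZVP//B3LYP-D3(BJ)/def2-SVP in the gas phase. Enthalpy comes to a 24.8 kcal/mol barrier in enthalpy above the separated molecules at ωB97M-V/def2-TZVP//B3LYP-D3(BJ)/def2-SVP in the gas phase. Free energy then yields a 37.4 kcal/mol barrier in free energy (harmonic, 1 atm) above the separated molecules at ωB97M-V/def2-TZVP//B3LYP-D3(BJ)/def2-SVP in the gas phase. The treatment of low modes after Grimme gives each vibration an entropy between that of a harmonic oscillator and that of a free rotor, closer to the rotor the softer the vibration, and it leaves zero-point energy and enthalpy harmonic. This treatment gives a 38.6 kcal/mol barrier in free energy (low modes after Grimme, 1 atm) above the separated molecules at ωB97M-V/def2-TZVP//B3LYP-D3(BJ)/def2-SVP in the gas phase. A change of standard state yields a 35.5 kcal/mol barrier in free energy (harmonic, 1 M) above the separated molecules at ωB97M-V/def2-TZVP//B3LYP-D3(BJ)/def2-SVP in the gas phase. With the Grimme treatment, the same change yields a 36.7 kcal/mol barrier in free energy (low modes after Grimme, 1 M) above the separated molecules at ωB97M-V/def2-TZVP//B3LYP-D3(BJ)/def2-SVP in the gas phase.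

A second starting point exists: the complex that the two partners form. From there the calculation reports a 33.7 kcal/mol barrier in electronic energy above the complex of the two partners at ωB97M-V/def2-TZVP//B3LYP-D3(BJ)/def2-SVP in the gas phase. The same zero yields a 31.1 kcal/mol barrier in free energy (low modes after Grimme, 1 atm) above the complex of the two partners at ωB97M-V/def2-TZVP//B3LYP-D3(BJ)/def2-SVP in the gas phase.

The step leads to acetaldehyde and the primary alcohol. The blind forecast of -2.0 kcal/mol for the reaction energy in electronic energy between the separate, relaxed molecules of the two sides at ωB97M-V/def2-TZVP//B3LYP-D3(BJ)/def2-SVP in the gas phase came out 0.3 kcal/mol too low, which counts as a hit. The separated molecules give a reaction energy that comes to -1.7 kcal/mol in electronic energy between the separate, relaxed molecules of the two sides at ωB97M-V/def2-TZVP//B3LYP-D3(BJ)/def2-SVP in the gas phase. The path gives a reaction energy that comes to -6.5 kcal/mol in electronic energy between the minima at the two ends of the path at ωB97M-V/def2-TZVP//B3LYP-D3(BJ)/def2-SVP in the gas phase. The path also gives a reaction energy that comes to -7.3 kcal/mol in electronic energy between the minima at the two ends of the path at B3LYP-D3(BJ)/def2-SVP in the gas phase.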